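The 3-cyanophenyl member: `N#Cc1cccc([CH2:4][OH:9])c1.C/[CH:7]=[N:6]/C>>N#Cc1cccc([CH:4]=[O:9])c1.C[CH2:7][NH:6]C`

The difluoromethyl member: `FC(F)[CH2:4][OH:9].C/[CH:7]=[N:6]/C>>FC(F)[CH:4]=[O:9].C[CH2:7][NH:6]C`

One class holds both reactions shown: taken from left to right as drawn, either one is an uncatalysed transfer of two hydrogens from an alcohol to an imine.

Same in both: the imine `C/C=N/C` stands on the left-hand side, and the amine `CCNC` stands on the right-hand side. The other molecule on each side belongs to its member. The 3-cyanophenyl member has the alcohol `N#Cc1cccc(CO)c1` on the left-hand side and the aldehyde `N#Cc1cccc(C=O)c1` on the right-hand side. The difluoromethyl member has the alcohol `OCC(F)F` on the left-hand side and the aldehyde `O=CC(F)F` on the right-hand side.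

The bond changes are the same for both members. The right-hand side has two bonds that the left-hand side lacks, H4-C7 and H9-N6. H4-C4 and O9-H9 are gone. C4-O9 rises to a double bond, and C7-N6 drops to a single bond.

The one changed group is the one on C4, and it sits directly on that atom on both sides of each reaction. In the 3-cyanophenyl member, C4 is bonded to a ring carbon, and the cyano group stands further off, meta to C4 on the ring. In the difluoromethyl member, C4 is bonded to the carbon that carries both fluorines. On the left-hand side, C7 and N6 belong to the imine, a separate molecule from the one carrying the group.

The reaction energies compared are electronic ones, from the single level B3LYP-D3(BJ)/def2-SVP; both reaction energies are defined alike: the difference between the separate, relaxed molecules of the two sides, with the left-hand side subtracted; in the solvent model no structure is relaxed again: reactants and products stand as optimised in the gas phase; which member has the lower, that is the more negative, reaction energy is said only for differences above 1.0 kcal/mol.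

The 3-cyanophenyl member's reaction energy in the gas phase amounts to -7.3 kcal/mol, the difluoromethyl member's to 4.0 kcal/mol; the 3-cyanophenyl member's reaction energy is the lower of the two, by 11.3 kcal/mol.

For the reaction energy in a conductor-like polarizable continuum model of acetonitrile the calculation returns -5.9 kcal/mol for the 3-cyanophenyl member and 5.6 kcal/mol for the difluoromethyl member; the two differ by 11.5 kcal/mol, with the 3-cyanophenyl member the lower.

Subtracting the 3-cyanophenyl member's reaction energy from the difluoromethyl member's gives the energy of a formal exchange: the difluoromethyl member's reaction forwards, the 3-cyanophenyl member's backwards.

The shifts from the gas phase to the conductor-like model of acetonitrile are +1.4 kcal/mol (the 3-cyanophenyl member) and +1.6 kcal/mol (the difluoromethyl member); the difference reads +11.3 kcal/mol in the gas phase and +11.5 kcal/mol in the conductor-like model of acetonitrile and so changes by 0.2 kcal/mol.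

For 133 pairs from 123 reactions of the class, signs aside, the median is 0.6 kcal/mol for a reaction energy's shift and 0.5 kcal/mol for a difference's change, and 1.0 kcal/mol bounds the change in eight pairs out of ten; a lower member can be named in the gas phase in 91 pairs: in the conductor-like model of acetonitrile the same member is lower in 89, the other in none, and the call is too close in 2; this pair is part of that count.

For a pair of the class that was not counted, no correction is applied: the difference in the gas phase is taken over in the conductor-like model of acetonitrile, and eight times out of ten that misses by 1.0 kcal/mol or less; of the 91 ranked pairs the ranking survives in 89; one reaction energy alone shifts by 0.6 kcal/mol in the median, more than the 0.5 kcal/mol of a difference but short of double; the counts compare one setting with the other and give no verdict on the continuum model.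

For this pair the rule is off by 0.2 kcal/mol, a miss within the 1.0 kcal/mol that covers eight pairs in ten; and the 3-cyanophenyl member keeps the lower reaction energy from the gas phase to the conductor-like model of acetonitrile.

How often such an estimate holds was counted on some computed cases of the class; for further cases it may hold less often.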